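`c1c2c(sc(s2)=O)[c:4]([cH:5]c1C(F)(F)F)[NH:1][C:7](=[O:6])[CH2:2]CN1CCCCC1`

Start with the bond joining the carbonyl carbon C7 to the nitrogen N1 in this molecule: `c1c2c(sc(s2)=O)[c:4]([cH:5]c1C(F)(F)F)[NH:1][C:7](=[O:6])[CH2:2]CN1CCCCC1`. The step is a rotation about the carbon-nitrogen bond in an N-aryl amide. What sits on that bond? N1 carries H1 and the ring carbon C4, and C7 carries O6 and the methylene carbon C2. From C2, a chain runs through a second methylene group to the nitrogen of a piperidine ring. C4 belongs to a benzene ring that bears a trifluoromethyl group and shares an edge with a sulfur-containing ring. On one side of C4 you find C5, and on the other a fusion carbon bonded to sulfur. The origin of both geometries and energies is a neural network potential named OrbMol v2. The drawing leaves several things open, and you can take them in turn. Which group lies beside O6, and does it stay there? C4 and H1 trade places: C4 is on the side of O6 in the starting form, H1 in the final form. How far does each group travel? The torsion O6-C7-N1-H1 runs from about 175° through 68° at the top of the barrier to about 5°. In the starting form the torsion O6-C7-N1-C4 is about 10°, at the top of the barrier -71°, in the final form about 180°. How do the two groups get past each other? At the top of the barrier both groups on N1 lean toward O6, one on each face of the carbonyl plane. Does the bond itself stretch on the way? At the top of the barrier C7-N1 reads 1.45 Å; it is 1.38 Å in the starting form and 1.38 Å in the final form. And the neighbouring bond on the carbonyl side? C7-C2 comes to 1.50 Å at the top of the barrier, against 1.51 Å in the starting form and 1.51 Å in the final form. Does N1 stay flat? At the top of the barrier the total of the bond angles around N1 comes to about 345°; it is 358° in the starting form and 360° in the final form. Does the aromatic ring hold still? A turn about N1-C4 comes with the motion. The departure from flat about N1-C4 passes from about 25° in the starting form to about 10° at the top of the barrier and to about 60° in the final form. OrbMol v2 was trained to match ωB97M-V in def2-TZVPD. Now turn to the energies. Values are gas-phase electronic energy, measured from the starting minimum. The motion crosses a 14.7 kcal/mol barrier. The barrier comes from a single initial conformer. The second minimum sits 2.1 kcal/mol above the first. The profile also gives 12.6 kcal/mol for the reverse step. Only one of the two ways over the top was followed.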